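`[CH:2]#[N+:9][O-:1].CN(C)C(=O)[C:6]#[N:3]`

Five atoms, C2, N9, O1, C6 and N3, make up the ring in which the bonds change at the saddle point of this reaction: `[CH:2]#[N+:9][O-:1].CN(C)C(=O)[C:6]#[N:3]>>CN(C)C(=O)[c:6]1[o:1][n:9][cH:2][n:3]1`. The step drawn here, read from left to right, is a 1,3-dipolar cycloaddition of a nitrile oxide to a nitrile. The nitrile oxide is `[CH:2]#[N+:9][O-:1]`, a chain of three heavy atoms. C2 carries one hydrogen and a triple bond to N9. N9 carries the formal positive charge and a single bond to O1, and O1 is the terminal atom, with the formal negative charge. Apart from that one hydrogen, this molecule has no substituent. The nitrile is `CN(C)C(=O)[C:6]#[N:3]`. Its cyano group consists of C6 triple-bonded to N3. N3 is the terminal atom, and C6 is joined to the carbonyl carbon of a dimethylamide group, in which no bond changes. Two bonds form, each joining an end of one molecule to an end of the other: C2-N3 links the carbon end of the nitrile oxide to the nitrogen of the cyano group, and O1-C6 links the oxygen end to the cyano carbon. The triple bond C2-N9 is drawn as a double bond in the product, and the triple bond N3-C6 likewise. N9-O1 is drawn as a single bond on both sides of the arrow. The product, `CN(C)C(=O)[c:6]1[o:1][n:9][cH:2][n:3]1`, is a neutral molecule with a five-membered ring of one oxygen, two nitrogens and two carbons. C2 now bears its hydrogen within that ring, C6 bears the dimethylamide carbonyl, and the formal charges of N9 and O1 are gone. Both barriers count from the separated molecules, at B3LYP-D3(BJ)/def2-SVP, with geometries and harmonic frequencies of that level, as ideal gases at 298.15 K and 1 atm each; in this class two molecules meet at the saddle point. A Gibbs free energy of activation adds to the electronic barrier the changes in zero-point energy, thermal enthalpy and, times minus the temperature, entropy. A correction of +11.9 kcal/mol leads from 10.3 kcal/mol in electronic energy to 22.2 kcal/mol in free energy. Two molecules become one unit at the saddle point, so free motion turns into vibration: the entropy term alone comes to +11.5 kcal/mol. 56 reactions of the class are counted: their median correction is +12.7 kcal/mol, and four of five run from +11.7 kcal/mol to +13.6 kcal/mol; here it lies inside that range. Adding 12.7 kcal/mol to the electronic barrier of each of these reactions gave the one in free energy to within 1.0 kcal/mol in at least four cases in five: the margin to keep. This reaction's own sum, 23.0 kcal/mol, misses the computed 22.2 kcal/mol by 0.8 kcal/mol: inside the margin.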